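Question: for the cycloaddition `Cl[c:9]1o[cH:7][cH:4][cH:5]1.N#C/[CH:2]=[CH:1]/C#N>>N#C[C@@H:2]1[C@@:9]2(Cl)O[C@H:7]([CH:4]=[CH:5]2)[C@H:1]1C#N`, how high is the barrier, and by how much does that number differ from one level of theory to another?

Answer. Two bonds have to be made: C9-C2 forms and C7-C1 forms. No bond is broken outright. The ring compound `Cl[c:9]1o[cH:7][cH:4][cH:5]1` carries its chlorine on C9, next to the ring oxygen, and C7 is the carbon on the other side of that oxygen. Its partner `N#C/[CH:2]=[CH:1]/C#N` has a cyano group on each of C2 and C1. Inside the ring compound, C9-C5 drops to a single bond, C4-C7 drops to a single bond, and C5-C4 rises to a double bond. In the partner, C2-C1 drops to a single bond. The product `N#C[C@@H:2]1[C@@:9]2(Cl)O[C@H:7]([CH:4]=[CH:5]2)[C@H:1]1C#N` keeps the oxygen as a bridge between C9 and C7. At the saddle point the reacting atoms C9, C5, C4, C7, C1 and C2 form a ring of six atoms.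

The saddle point and the minima on both sides were optimised at B3LYP-D3(BJ)/def2-SVP in the gas phase; every other level is a single point on those geometries. On the convention, what follows is electronic energy at B3LYP-D3(BJ)/def2-SVP in the gas phase wherever nothing else is named, with each barrier counted from the separated molecules.

How high is the climb at the geometry's own level, and what does the reaction return? The optimised structures yield a 13.4 kcal/mol barrier in electronic energy above the separated molecules at B3LYP-D3(BJ)/def2-SVP in the gas phase. Across the whole step the calculation finds a -9.5 kcal/mol reaction energy in electronic energy between the separate, relaxed molecules of the two sides at B3LYP-D3(BJ)/def2-SVP in the gas phase.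

What does the same saddle point cost with the second basis set? The single points give a 16.9 kcal/mol barrier in electronic energy above the separated molecules at B3LYP-D3(BJ)/def2-TZVP//B3LYP-D3(BJ)/def2-SVP in the gas phase. As for the shift, going from B3LYP-D3(BJ)/def2-SVP to B3LYP-D3(BJ)/def2-TZVP//B3LYP-D3(BJ)/def2-SVP, in electronic energy in the gas phase, raises the barrier, counted from the separated molecules, by 3.6 kcal/mol. The reaction comes out with a -5.4 kcal/mol reaction energy in electronic energy between the separate, relaxed molecules of the two sides at B3LYP-D3(BJ)/def2-TZVP//B3LYP-D3(BJ)/def2-SVP in the gas phase.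

Next in line is a different level, for which the computed result is a 13.3 kcal/mol barrier in electronic energy above the separated molecules at M06-2X/6-311+G(d,p)//B3LYP-D3(BJ)/def2-SVP in the gas phase. Against the geometry's own level, going from B3LYP-D3(BJ)/def2-SVP to M06-2X/6-311+G(d,p)//B3LYP-D3(BJ)/def2-SVP, in electronic energy in the gas phase, moves the barrier, counted from the separated molecules, by 0.1 kcal/mol, which counts as about the same. Here the step has a -15.5 kcal/mol reaction energy in electronic energy between the separate, relaxed molecules of the two sides at M06-2X/6-311+G(d,p)//B3LYP-D3(BJ)/def2-SVP in the gas phase.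

What about the remaining level? Its single points lead to an 18.6 kcal/mol barrier in electronic energy above the separated molecules at ωB97X-D/def2-TZVP//B3LYP-D3(BJ)/def2-SVP in the gas phase. The reaction is credited with a -11.9 kcal/mol reaction energy in electronic energy between the separate, relaxed molecules of the two sides at ωB97X-D/def2-TZVP//B3LYP-D3(BJ)/def2-SVP in the gas phase. For the shift, going from B3LYP-D3(BJ)/def2-SVP to ωB97X-D/def2-TZVP//B3LYP-D3(BJ)/def2-SVP, in electronic energy in the gas phase, raises the barrier, counted from the separated molecules, by 5.2 kcal/mol.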